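We start from the reaction as drawn: `[H]/[N:7]=[C:9](\O)[CH:1](O)[C:2]#N>>N#[C:2][NH:7]/[C:9](O)=[CH:1]/O`. Among the carbon that bears the hydroxyl group and the cyano group, the imine nitrogen and their neighbours, whose charge turns most negative on the way to the transition state?

On the left we have a hydroxy imidic acid joined to a carbon that bears a hydroxyl group and a cyano group; on the right, an enediol with a cyanamide nitrogen. The cyano group changes its place: N7-C2 forms and C1-C2 breaks, and the reacting atoms form a ring of four atoms at the transition state.

In e, and in the order reactant end of the path, transition state, product end, the labelled atoms bear these IAO charges, at B3LYP-D3(BJ)/def2-SVP: C2 0.12, 0.12, 0.20; C1 0.03, -0.09, -0.11; C9 0.34, 0.37, 0.28; N7 -0.47, -0.26, -0.30.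

C1 is the carbon with one hydrogen and one hydroxyl group, the one from which the cyano group departs, and the calculation finds that on the way to the transition state C1 has become more negative by 0.12 e: the largest such shift among the labelled atoms. N7 is the imine nitrogen with its hydrogen, the atom that receives the cyano carbon, and among the labelled atoms N7 has become more positive by 0.21 e on the way to the transition state, more than any other. By the transition state the larger part of the shift in charge on the labelled atoms has taken place.

Again reactant end, transition state, product end of the path: the Wiberg orders (IAO basis, at B3LYP-D3(BJ)/def2-SVP) of the bonds that change: N7-C2 0.01, 0.84, 1.19; C1-C2 1.02, 0.54, 0.01; C1-C9 0.92, 1.10, 1.69; C9-N7 1.87, 1.44, 1.03.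

Both of these bonds end at the cyano carbon C2, one of them at the nitrogen and the other at the carbinol carbon, and at the transition state N7-C2, which forms, has gone through 71% of its change in bond order, the most among the bonds that form or break, and C1-C2, which breaks, through 47%, the least. Added up over the changing bonds that end at one atom, the Wiberg orders at the reactant end of the path, at the transition state and at the product end come to: C1 (C1-C2 and C1-C9): 1.94, 1.64, 1.70, at the transition state neither lowest nor highest by as much as 0.10; N7 (N7-C2 and C9-N7): 1.88, 2.28, 2.22, at the transition state neither lowest nor highest by as much as 0.10.

For the passage of the cyano group from carbon to nitrogen through the four-membered ring we obtain a barrier in electronic energy above the minimum at the reactant end of the path at ωB97M-V/def2-TZVP//B3LYP-D3(BJ)/def2-SVP in the gas phase that comes to 68.3 kcal/mol.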